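Put yourself where the forecaster stood. It could see the structures, the bonds that change, the level and the medium, and it saw no number of the calculation. Here is what it had in front of it: `C[N:3]=[N+:5]=[N-:4].COC(=O)O[C:8]1=[CH:7]CCCC1>>COC(=O)O[C@:8]12CCCC[C@H:7]1[N:4]=[N:5][N:3]2C`. As drawn, from left to right, this step is a 1,3-dipolar cycloaddition of an azide to an alkene. Partner A is `C[N:3]=[N+:5]=[N-:4]`, which bears N3, N4 and N5, and partner B is `COC(=O)O[C:8]1=[CH:7]CCCC1`, which bears C7 and C8.

Read the drawing with me. Partner B is a six-membered ring with a double bond between C8 and C7. C8 carries the oxygen of the carbonate group, and C7 carries one hydrogen. In partner A, N3 carries the methyl group, N5 stands in the middle and N4 sits at the free end. Two bonds form, N3-C8 and N4-C7, so N3, N5, N4, C7 and C8 close into a new ring. C8-C7 drops to a single bond, and so does N3-N5.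

What would you make of this? The forecaster reasoned that the oxygen on C8 would push electron density onto C7. It thought that C7 would then be the nucleophilic end and that N4 would be the electrophilic end. It expected N4-C7 to be well advanced at the transition state. It expected N3-C8 to trail, since that bond would join a substituted nitrogen to a fully substituted carbon. The forecaster reasoned that the carbonyl would pull on the oxygen, so that the oxygen would be only a mild donor. It thought that the substitution at C8 would add to the cost. From these costs it inferred a figure for the barrier. The forecaster reasoned that a strongly exothermic step should have a transition state that is not late. It concluded that one advanced bond and one trailing bond would make the transition state central.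

Now the calculation. What does the path look like? The path has a single stage, and its saddle point has a single imaginary frequency of 391i cm-1. Take the forming bonds one at a time. The optimised structure has N3-C8 at 2.17 Å at the transition state. The forecast of 2.35 Å for N3-C8 proved 0.18 Å too long. On the other forming bond, the same structure has N4-C7 at 2.10 Å. The forecast of 2.05 Å for N4-C7 proved 0.05 Å too short, which counts as a hit. The path ends with N3-C8 at 1.44 Å at the product end of the path and N4-C7 at 1.48 Å.

How much bond is there at the saddle point? Bond orders are Wiberg bond orders in the IAO basis and charges are IAO charges, at B3LYP-D3(BJ)/def2-SVP. The calculation finds an N3-C8 bond order of 0.30 at the transition state and an N4-C7 bond order of 0.39. Inside partner A you meet an N3-N5 bond order of 1.43 and an N5-N4 bond order of 2.04, and partner B has a C8-C7 bond order of 1.46. Where does that put the saddle point on the path? The two forming bonds have made 35% of their change in bond order on average. The blind forecast that the transition state would be central does not hold: the saddle point is early.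

Now to the energy, with the setting named once. The setting, unless another is named: electronic energy, ωB97M-V/def2-TZVP//B3LYP-D3(BJ)/def2-SVP, the gas phase, with a barrier measured from the complex of the two partners. What does it cost to bend the partners into place? The bill opens with 23.3 kcal/mol of electronic energy to distort partner A into its transition-state shape at B3LYP-D3(BJ)/def2-SVP in the gas phase. Beside it stands 11.2 kcal/mol of electronic energy to distort partner B into its transition-state shape at B3LYP-D3(BJ)/def2-SVP in the gas phase. Against these costs stands an electronic interaction energy of -20.6 kcal/mol between the two distorted partners at the transition state at B3LYP-D3(BJ)/def2-SVP in the gas phase.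

And a continuum around the molecules? At B3LYP-D3(BJ)/def2-SVP, in electronic energy, the SMD (solvation model based on density) continuum model of acetonitrile in place of the gas phase raises the barrier, counted from the separated molecules, by 1.5 kcal/mol. At B3LYP-D3(BJ)/def2-SVP, in electronic energy, the SMD (solvation model based on density) continuum model of toluene in place of the gas phase moves the barrier, counted from the separated molecules, by 0.5 kcal/mol: the two values count as about the same.

The step as a whole comes with a reaction energy that comes to -29.1 kcal/mol in electronic energy between the minima at the two ends of the path at ωB97M-V/def2-TZVP//B3LYP-D3(BJ)/def2-SVP in the gas phase. How high is the barrier from the complex? Level after level on the same structures (the saddle point and the minima on both sides, from B3LYP-D3(BJ)/def2-SVP), the barrier in electronic energy above the complex of the two partners in the gas phase reads 22.2 kcal/mol at B3LYP-D3(BJ)/def2-SVP, 25.0 kcal/mol at B3LYP-D3(BJ)/def2-TZVP, 21.4 kcal/mol at PBE0-D3(BJ)/def2-SVP, 29.0 kcal/mol at ωB97X-D/def2-TZVP and 27.0 kcal/mol at ωB97M-V/def2-TZVP. The blind forecast of 22.0 kcal/mol for the barrier in electronic energy above the complex of the two partners at ωB97M-V/def2-TZVP//B3LYP-D3(BJ)/def2-SVP in the gas phase proved 5.0 kcal/mol too low.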